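At the reactant end of the path, before any bond has started to change, there is one molecule, `COC(=O)[C@]1(CO)C[C@H:9]2[CH:3]=[CH:7][C@@H:8]1[C:6](=O)[O:2]2`. What becomes of it? The step as drawn is `COC(=O)[C@]1(CO)C[C@H:9]2[CH:3]=[CH:7][C@@H:8]1[C:6](=O)[O:2]2>>O=[C:6]=[O:2].COC(=O)[C@]1(CO)C[CH:9]=[CH:3][CH:7]=[CH:8]1`. On the right stand two molecules: carbon dioxide, `O=C=O`, and a ring compound, `COC(=O)[C@@]1(CO)C=CC=CC1`. The step drawn here, read from left to right, is a retro-Diels-Alder loss of carbon dioxide from the bicyclic adduct of a 2-pyrone and an alkene.

What does the reactant look like around its reacting atoms? It is a bicyclic molecule with two bridgehead carbons, C8 and C9, and each of them carries one hydrogen. Three bridges of two atoms each join these bridgeheads. The first is the alkene bridge: C7 is bonded to C8, and C3 is bonded to C9. The second is the lactone bridge: C6 is bonded to C8 and carries the carbonyl oxygen, and O2 is bonded to C9. The third is saturated: a quaternary carbon is bonded to C8, and a methylene group is bonded to C9. Any two bridges and the two bridgeheads make up a six-membered ring.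

Which bonds break? Two do, C8-C6 and C9-O2. These are the two bonds that tie the lactone bridge to the bridgeheads. Once both are gone, C6, O2 and the carbonyl oxygen leave as carbon dioxide. No bond forms between atoms that were apart in the reactant.

What happens to the bonds that remain? O2-C6 rises to a double bond. In the ring, C8-C7 rises to a double bond, C3-C9 rises to a double bond, and C7-C3 drops to a single bond. The ring that remains holds C8, C7, C3, C9, the methylene group and the quaternary carbon. It is a six-membered ring with two carbon-carbon double bonds joined through C7-C3.

What do the reacting atoms bear? C3 and C7 each carry one hydrogen, and C6 carries only its oxygens. The substituents stand one atom away from C8: the quaternary carbon next to it bears a methyl ester group and a hydroxymethyl group. The neighbour of C9 outside the reacting atoms is the methylene group. Both substituents stay on the quaternary carbon from one end of the step to the other.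

A bond's progress is the share made of its change in Wiberg bond order from end to end of the path; the energies, electronic, in the gas phase, at B3LYP-D3(BJ)/def2-SVP, count from the minimum at the reactant end of the path. This step's barrier is 30.2 kcal/mol and its reaction energy -10.2 kcal/mol. At the saddle point C8-C6 measures 1.80 Å (bond order 0.58) and C9-O2 measures 2.17 Å (bond order 0.27).

At the saddle point the two breaking bonds have come 54% of their way on the mean; its class, 246 steps computed alike, has a median of 54%, with eight of ten from 53% to 55%: this step lies at that median. These steps split at their median reaction energy, -9.5 kcal/mol: the more downhill half has its saddle points at a median of 54%, the other half at 54%: within a point of each other: in this class the two halves do not part; this step is of the more downhill half. Three classes, computed alike and ordered by their median reaction energies, each with that median and, behind it, the median of how far the bonds have come at its saddle points: a 1,5-electrocyclisation of a C-vinyl azomethine ylide, 104 steps: -41.0 kcal/mol, 31%; this step's class, 246 steps: -9.5 kcal/mol, 54%; a loss of carbon dioxide from a 1,3,4-oxathiazol-2-one to a nitrile sulfide, 237 steps: +8.3 kcal/mol, 62%.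

Over the steps of this step's class the bond in C8-C6's place is the further along at the saddle point in 0 of every 100, the one in C9-O2's place in 100; in 0 the two are level or no call can be made; in this step C9-O2 is the further along. Within one point of the median of this step's class: there lie eight of ten or more of its steps, and so much a next step of the class has to allow for.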